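`c1ccc([N-:6][N+:3]#[CH:4])cc1.C1C[C:5](=[O:7])C1`

Two new bonds have to be made here, C4-O7 and N6-C5: `c1ccc([N-:6][N+:3]#[CH:4])cc1.C1C[C:5](=[O:7])C1>>c1ccc([N:6]2[N:3]=[CH:4][O:7][C:5]23CCC3)cc1`. No bond is broken outright. O7-C5 drops to a single bond, and C4-N3, drawn triple on the left, is drawn double on the right. N6 carries the formal negative charge and N3 the positive one. C5 is the carbonyl carbon of the four-membered ring. The atoms C4, N3, N6, C5 and O7 end up in a new five-membered ring, which shares C5 with the four-membered ring.

The step drawn here, read from left to right, is a 1,3-dipolar cycloaddition of a nitrile imine to a carbonyl group.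

At which level were the structures found? The saddle point and the minima on both sides were optimised at B3LYP-D3(BJ)/def2-SVP, and every other level named below is a single point on those geometries. At the saddle point the reacting atoms form a ring of five atoms.

How high is the barrier at that level, and what is the energy of the whole step? What follows is electronic energy at B3LYP-D3(BJ)/def2-SVP in the gas phase wherever nothing else is named, with each barrier counted from the separated molecules. The calculation finds a 5.8 kcal/mol barrier in electronic energy above the separated molecules at B3LYP-D3(BJ)/def2-SVP in the gas phase. For the whole step it has a reaction energy in electronic energy between the separate, relaxed molecules of the two sides at B3LYP-D3(BJ)/def2-SVP in the gas phase that comes to -48.6 kcal/mol.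

What does B3LYP/def2-SVP give? Here the step has a 13.8 kcal/mol barrier in electronic energy above the separated molecules at B3LYP/def2-SVP//B3LYP-D3(BJ)/def2-SVP in the gas phase. The two sides are separated by a reaction energy in electronic energy between the separate, relaxed molecules of the two sides at B3LYP/def2-SVP//B3LYP-D3(BJ)/def2-SVP in the gas phase that comes to -40.6 kcal/mol. In electronic energy in the gas phase, the change from B3LYP-D3(BJ)/def2-SVP to B3LYP/def2-SVP//B3LYP-D3(BJ)/def2-SVP raises the barrier, counted from the separated molecules, by 8.0 kcal/mol.

And B3LYP-D3(BJ)/6-31G(d)? The step now shows a 4.7 kcal/mol barrier in electronic energy above the separated molecules at B3LYP-D3(BJ)/6-31G(d)//B3LYP-D3(BJ)/def2-SVP in the gas phase. Its two sides come with a reaction energy in electronic energy between the separate, relaxed molecules of the two sides at B3LYP-D3(BJ)/6-31G(d)//B3LYP-D3(BJ)/def2-SVP in the gas phase that comes to -48.3 kcal/mol. In electronic energy in the gas phase, the change from B3LYP-D3(BJ)/def2-SVP to B3LYP-D3(BJ)/6-31G(d)//B3LYP-D3(BJ)/def2-SVP lowers the barrier, counted from the separated molecules, by 1.1 kcal/mol.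

Which numbers belong to PBE0-D3(BJ)/def2-SVP? The saddle point stands at a 5.6 kcal/mol barrier in electronic energy above the separated molecules at PBE0-D3(BJ)/def2-SVP//B3LYP-D3(BJ)/def2-SVP in the gas phase. The step as a whole has a reaction energy in electronic energy between the separate, relaxed molecules of the two sides at PBE0-D3(BJ)/def2-SVP//B3LYP-D3(BJ)/def2-SVP in the gas phase that comes to -56.7 kcal/mol. In electronic energy in the gas phase, the change from B3LYP-D3(BJ)/def2-SVP to PBE0-D3(BJ)/def2-SVP//B3LYP-D3(BJ)/def2-SVP moves the barrier, counted from the separated molecules, by 0.2 kcal/mol, which counts as about the same.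

What does ωB97X-D/def2-SVP give? The computed value is a 7.8 kcal/mol barrier in electronic energy above the separated molecules at ωB97X-D/def2-SVP//B3LYP-D3(BJ)/def2-SVP in the gas phase. Beside it stands a reaction energy in electronic energy between the separate, relaxed molecules of the two sides at ωB97X-D/def2-SVP//B3LYP-D3(BJ)/def2-SVP in the gas phase that comes to -56.7 kcal/mol. In electronic energy in the gas phase, the change from B3LYP-D3(BJ)/def2-SVP to ωB97X-D/def2-SVP//B3LYP-D3(BJ)/def2-SVP raises the barrier, counted from the separated molecules, by 2.0 kcal/mol.

One level remains, ωB97X-D/6-311+G(d,p): what does it give? The step has an 8.9 kcal/mol barrier in electronic energy above the separated molecules at ωB97X-D/6-311+G(d,p)//B3LYP-D3(BJ)/def2-SVP in the gas phase. Beside it stands a reaction energy in electronic energy between the separate, relaxed molecules of the two sides at ωB97X-D/6-311+G(d,p)//B3LYP-D3(BJ)/def2-SVP in the gas phase that comes to -51.0 kcal/mol. In electronic energy in the gas phase, the change from B3LYP-D3(BJ)/def2-SVP to ωB97X-D/6-311+G(d,p)//B3LYP-D3(BJ)/def2-SVP raises the barrier, counted from the separated molecules, by 3.1 kcal/mol.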